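`COC(=O)c1ccc([CH2:4][CH2:6][O:1][CH:2]=[O:9])cc1>>COC(=O)c1ccc([CH:4]=[CH2:6])cc1.[O:1]=[CH:2][OH:9]`

`CC(C)O[CH2:4][CH2:6][O:1][CH:2]=[O:9]>>CC(C)O[CH:4]=[CH2:6].[O:1]=[CH:2][OH:9]`

As drawn, from left to right, either reaction is an ester pyrolysis (syn elimination of an acid from a carboxylic or carbonic ester).

The 4-(methoxycarbonyl)phenyl member and the isopropoxy member share their whole reacting part: a formate ester whose oxygen O1 is attached to the methylene carbon C6, with C6 joined in turn to C4, which carries H4 and one other group. The formyl carbon C2 holds O1 and the carbonyl oxygen O9. In both reactions the H4-O9 bond forms, while H4-C4 breaks and C6-O1 breaks. C4-C6 rises to a double bond, O1-C2 rises to a double bond, and C2-O9 drops to a single bond. The reacting atoms C4, C6, O1, C2, O9 and H4 form a ring of six atoms at the transition state.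

The one group that is changed is the substituent on C4. In the 4-(methoxycarbonyl)phenyl member, C4 is bonded to a carbon of a benzene ring that bears a methyl ester para to the chain. In the isopropoxy member, C4 is bonded to the oxygen of an isopropyl ether. In each, the changed group stands directly on a reacting atom, the carbon that bears H4. One product is common to both reactions: formic acid, built from C2, O1, O9 and H4. The other product is an alkene with its double bond between C4 and C6: a styrene carrying the methyl ester in the 4-(methoxycarbonyl)phenyl member, and isopropyl vinyl ether in the isopropoxy member.

The two barriers have one kind of zero: the reactant at its lowest located minimum; no structure is optimised anew for either level: the geometries are those of B3LYP-D3(BJ)/def2-SVP; which barrier is the lower is said only for gaps over 1.0 kcal/mol; every barrier below is an electronic energy in the gas phase.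

The barriers at B3LYP-D3(BJ)/def2-SVP are 45.1 kcal/mol for the 4-(methoxycarbonyl)phenyl member and 51.0 kcal/mol for the isopropoxy member; between the two lies a gap of 5.9 kcal/mol, the 4-(methoxycarbonyl)phenyl member being the lower.

At ωB97M-V/def2-TZVP one finds a barrier of 49.8 kcal/mol for the 4-(methoxycarbonyl)phenyl member and of 55.1 kcal/mol for the isopropoxy member: the two lie 5.3 kcal/mol apart, and the 4-(methoxycarbonyl)phenyl member has the lower barrier.

The change from B3LYP-D3(BJ)/def2-SVP to ωB97M-V/def2-TZVP moves the 4-(methoxycarbonyl)phenyl member's barrier by +4.7 kcal/mol and the isopropoxy member's by +4.1 kcal/mol; with its sign, as the isopropoxy member's barrier less the 4-(methoxycarbonyl)phenyl member's, the gap reads +5.9 kcal/mol and then +5.3 kcal/mol: a move of 0.6 kcal/mol.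

Taking the counted pairs of the class together, 154 pairs of 164 reactions, a gap moves by 0.6 kcal/mol in the median where a barrier moves by 4.7 kcal/mol (sizes alone), and by 1.1 kcal/mol or less in eight pairs of ten; counted over the 102 pairs whose gap is called at B3LYP-D3(BJ)/def2-SVP: the same order at ωB97M-V/def2-TZVP in 92, the other order in none, too close to call in 10; the count holds this pair too.

As for a further pair of this class, the gap at ωB97M-V/def2-TZVP is usually found within 1.1 kcal/mol of the gap at B3LYP-D3(BJ)/def2-SVP; a single barrier is another matter: its median move, 4.7 kcal/mol, is at least twice the gap's, 0.6 kcal/mol; none of these numbers says how accurate either level is.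

Here the gap moves by 0.6 kcal/mol and so lies within the 1.1 kcal/mol that eight of ten keep; the order of the two holds, with the 4-(methoxycarbonyl)phenyl member the lower at B3LYP-D3(BJ)/def2-SVP as at ωB97M-V/def2-TZVP.

How often such an estimate holds was counted on some computed cases of the class; for further cases it may hold less often.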